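`C[N:5]([C:4](c1ccc(Br)cc1)=[O:7])[SiH:3](C)C>>C/[N:5]=[C:4](\c1ccc(Br)cc1)[O:7][SiH:3](C)C`

`C[N:5]([CH:4]=[O:7])[SiH:3](C)C>>C/[N:5]=[CH:4]/[O:7][SiH:3](C)C`

Read from left to right, both reactions drawn here are of one class: each is a 1,3-shift of a silyl group from nitrogen to oxygen.

One change separates the two drawings: C4 bears a 4-bromophenyl ring in the 4-bromophenyl member and a hydrogen in the hydrogen member. Everything else is common to both. Each reactant is an amide: C4 is the carbonyl carbon, double-bonded to O7 and single-bonded to N5, and N5 carries a methyl group plus a dimethylsilyl group attached through Si3. Si3 holds one hydrogen and two methyl groups, and all three stay on it throughout. In both members Si3-O7 forms and Si3-N5 breaks. Then N5-C4 rises to a double bond and C4-O7 drops to a single bond. Note where the varied group sits: directly on C4, the atom bonded to both N5 and O7. C4 is next to the two atoms that exchange Si3, and it has no bond to Si3 in reactant or product. The bond from C4 to the varied group stays intact across the arrow. In the 4-bromophenyl member the bromine is para to the ring's link to C4. Each product is an imidate: N5 keeps its methyl group and is double-bonded to C4, and O7 carries the dimethylsilyl group.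

The energies at both levels rest on the geometries optimised at B3LYP-D3(BJ)/def2-SVP; all barriers here are electronic energies in the gas phase; the zero of both barriers is the reactant at its lowest located minimum; at 1.0 kcal/mol or less a gap counts as too close to call.

The barriers at B3LYP-D3(BJ)/def2-SVP are 14.2 kcal/mol for the 4-bromophenyl member and 20.0 kcal/mol for the hydrogen member; the 4-bromophenyl member's is the lower by 5.8 kcal/mol.

For the 4-bromophenyl member the barrier at B3LYP-D3(BJ)/def2-TZVP is 13.9 kcal/mol, for the hydrogen member it is 19.5 kcal/mol; between the two lies a gap of 5.6 kcal/mol, the 4-bromophenyl member being the lower.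

The barriers move by -0.3 kcal/mol for the 4-bromophenyl member and by -0.5 kcal/mol for the hydrogen member between B3LYP-D3(BJ)/def2-SVP and B3LYP-D3(BJ)/def2-TZVP; the gap between the two, counted as the hydrogen member's barrier less the 4-bromophenyl member's, changes from +5.8 kcal/mol to +5.6 kcal/mol, by 0.2 kcal/mol.

Across 244 counted pairs of 171 reactions in this class, 0.5 kcal/mol is the median size of a barrier's move and 0.2 kcal/mol that of a gap's; eight of ten gaps move by 0.4 kcal/mol or less; among the 162 pairs with a called gap at B3LYP-D3(BJ)/def2-SVP the order is the same at B3LYP-D3(BJ)/def2-TZVP for 150, the other way round for none and too close to call for 12; the count takes in this pair too.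

For a further pair of this class, carry the gap over from B3LYP-D3(BJ)/def2-SVP to B3LYP-D3(BJ)/def2-TZVP unchanged and allow 0.4 kcal/mol, which covers eight cases of ten; against a gap's 0.2 kcal/mol, a barrier's own median move is 0.5 kcal/mol: twice as much or more; these numbers leave aside how near either level comes to the truth.

Worked on this pair: a move of 0.2 kcal/mol, within the allowance of 0.4 kcal/mol; the order of the two holds, with the 4-bromophenyl member the lower at B3LYP-D3(BJ)/def2-SVP as at B3LYP-D3(BJ)/def2-TZVP.

How often such an estimate holds was counted on some computed cases of the class; for further cases it may hold less often.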